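Start with the bonds that have to be made and broken, and read them from the labels on the reaction as drawn: `COc1ccc([C:8](=[O:9])[Si:1](C)(C)C)cc1>>COc1ccc([C:8][O:9][Si:1](C)(C)C)cc1`. As drawn, from left to right, this step is a 1,2-shift of silicon from carbon to oxygen in an acylsilane.

What do you see on the left? You see one neutral molecule, and you can take it apart from the reacting carbon outward. C8 carries three neighbours: O9, held by a double bond; Si1, held by a single bond; and a carbon of a benzene ring. What sits on silicon? Si1 bears three methyl groups, and C8 is its fourth neighbour. O9 has C8 as its one neighbour. And the ring? It is six-membered and carries two groups para to each other: C8 at one position and a methoxy group at the position opposite. The ring, the methoxy group and the three methyl groups have no bond on the list of changes.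

Now, what has to change? Three bonds change, among three labelled atoms. Si1-O9 forms. Si1-C8 breaks. C8-O9 drops to a single bond. On the right you have one molecule again, with the same atoms, so you are looking at an isomer of the reactant. What is new in it? C8 now bears two bonds as drawn, one to the ring and one to O9. Si1 now bears O9 in place of C8. O9 now has two single bonds, to C8 and to Si1.

On geometries from B3LYP-D3(BJ)/def2-SVP throughout: electronic energies in the gas phase, with barriers from the reactant at its lowest located minimum. -0.3 kcal/mol: by so much this step's barrier moves from M06-2X/def2-TZVP, 27.7 kcal/mol, to ωB97M-V/def2-TZVP, 27.4 kcal/mol. Of its class 43 steps are computed alike: for them that move has a median of -0.2 kcal/mol, and eight of ten lie between -0.5 kcal/mol and 0.0 kcal/mol: this step lies inside that span. A small median move, -0.2 kcal/mol: what counts on a next step of this class computed alike is the allowance, 0.3 kcal/mol around the barrier at M06-2X/def2-TZVP with the median added: it held in eight of ten or more of these steps. For this step too the sum came within the allowance: 27.5 kcal/mol, 0.1 kcal/mol from its barrier at ωB97M-V/def2-TZVP; with nothing added the two barriers lie 0.3 kcal/mol apart; this step is one of the 43 steps counted.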